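How far along its path does the saddle point of this step lie, and does the step go with the others of its class?

Let us take that slowly and start from the step as drawn, `CCO[C:3](=[O:4])[N:6](C)[Si:9](C)(C)C>>CCO/[C:3]([O:4][Si:9](C)(C)C)=[N:6]\C`. Read the left-hand structure atom by atom. N6 carries three groups: a methyl group, the trimethylsilyl group through Si9, and C3. C3 has three neighbours as well: N6, O4 through a double bond, and the oxygen of an ethoxy group. O4 has C3 as its one neighbour. Si9 bears three methyl groups and N6, four neighbours in all. Read that way, the reactant is a carbamate with a methyl group and a trimethylsilyl group on its nitrogen.

Now the right-hand structure. C3 still bears the ethoxy group, and N6 still bears its methyl group. The three methyl groups are still on Si9. What differs is the place of Si9 and the bonds around C3: N6 is joined to C3 by a double bond and has the methyl group as its other neighbour, while O4 has two neighbours, C3 and Si9. Both structures are drawn with no formal charge, and they are built of the same atoms.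

As drawn, from left to right, this step is a 1,3-shift of a silyl group from nitrogen to oxygen.

Follow the four reacting atoms, Si9, N6, C3 and O4, one bond at a time. Si9-O4 is the new bond, and it forms between the silicon and the oxygen that starts out double-bonded to C3. Si9-N6 breaks, and N6 gives up its silyl group. N6-C3 rises to a double bond. C3-O4 drops to a single bond. The count is one bond formed, one bond broken and two bonds changed in order, all among the same four atoms and in the same step. The ethoxy group sits on C3, the methyl group on N6 and the three methyl groups on Si9. All the other bonds, those inside the ethoxy group and those to the methyl groups, are drawn alike on both sides.

Counted from the minimum at the reactant end of the path, the energies are electronic, at B3LYP-D3(BJ)/def2-SVP in the gas phase; how far a bond has come is measured by the share made of its change in Wiberg bond order from end to end of the path. This step's barrier is 23.7 kcal/mol and its reaction energy +11.4 kcal/mol. The saddle point has Si9-O4 at 1.99 Å (bond order 0.40) and Si9-N6 at 2.05 Å (bond order 0.44). 51%: so far, on the mean, the two forming and breaking bonds have come at the saddle point; over 46 steps of the class, computed alike, the median is 51%, and the middle eight tenths run from 48% to 55%: this step lies inside that span. These steps split at their median reaction energy, +9.2 kcal/mol: the less uphill half has its saddle points at a median of 49%, the other half at 53%: in this class the bonds have come less far at the saddle points of the less uphill steps; this step is of the more uphill half. Taken class by class, 87 classes computed alike: the classes' saddle points lie at a median of 27% in the third with the most downhill median reaction energies (-107.9 kcal/mol to -31.5 kcal/mol), 39% in the middle third, 51% in the third at the uphill end (-9.5 kcal/mol to +39.7 kcal/mol); this step's class, at +9.2 kcal/mol, belongs to the last third; for related steps textbooks know this direction, the more downhill the earlier the saddle point, as the Hammond postulate.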